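`C[C:2](C)(C)[C:1](=O)[O:7][CH:9]=O`

Start with the groups around the reacting atoms, as you can read them off the drawing: a tert-butyl group on the carbonyl carbon C1 and, beyond the bridging oxygen O7, a formyl group with its carbon C9, here in `C[C:2](C)(C)[C:1](=O)[O:7][CH:9]=O>>C[C:2](C)(C)[CH:9]=O.O=[C:1]=[O:7]`. What changes in this step is this: a carbon-carbon bond forms, a carbon-carbon bond breaks, a carbon-oxygen bond breaks and a carbon-oxygen single bond becomes a double bond; the class of this step holds steps that start from one molecule, taken from two public data sets and computed anew, that share one pattern of such changes with it. For the class it counts which bonds change and which of them share an atom, nothing else in the molecule; no member has more than 10 non-hydrogen atoms. What is the molecule on the left, `C[C:2](C)(C)[C:1](=O)[O:7][CH:9]=O`? You are looking at a mixed anhydride. C1 carries its carbonyl oxygen, O7 and the quaternary carbon C2. What does C2 bear besides C1? Three methyl groups, and no hydrogen. And C9? It carries one hydrogen and its own carbonyl oxygen, and O7 links it to C1. Now follow the chain C2, C1, O7, C9: its two ends share no bond in the reactant. Which bonds change, then? C2-C9 forms, C2-C1 breaks, C9-O7 breaks, and C1-O7 rises to a double bond. At the saddle point, C1, C2, C9 and O7 form a ring of four atoms. What do you get out of the step? Two molecules: the aldehyde `C[C:2](C)(C)[CH:9]=O`, whose C9 now bears C2, and carbon dioxide, `O=[C:1]=[O:7]`, whose C1 bears two oxygens by double bonds. Counted from the minimum at the reactant end of the path: electronic energies, gas phase, geometries from B3LYP-D3(BJ)/def2-SVP throughout. This step's barrier reads 81.0 kcal/mol at M06-2X/def2-TZVP and 80.4 kcal/mol at ωB97M-V/def2-TZVP, a move by -0.6 kcal/mol. Over 107 steps of the class, computed alike, that change has a median of -1.2 kcal/mol; its middle eight tenths run from -2.2 kcal/mol to 0.0 kcal/mol: this step lies inside that span. For a next step of this class computed alike, add the class's median to its barrier at M06-2X/def2-TZVP and allow 1.2 kcal/mol either way for the barrier at ωB97M-V/def2-TZVP: of the steps counted, eight of ten or more bear that out. With nothing added this step's barriers at M06-2X/def2-TZVP and at ωB97M-V/def2-TZVP lie 0.6 kcal/mol apart; adding the median gives 79.8 kcal/mol and leaves 0.6 kcal/mol: within the allowance. This step is one of the 107 steps counted.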